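Bonds to make in `N#CC[N:3]=[N+:6]=[N-:9].O=[N+]([O-])c1cccc(C[C:1]#[CH:5])c1>>N#CC[n:3]1[n:6][n:9][cH:5][c:1]1Cc1cccc([N+](=O)[O-])c1`: N3-C1 and N9-C5. No bond is drawn as breaking; C1-C5 and N6-N9 both stay on as bonds of the new ring. Reading the atoms off the drawing: N3 is the azide nitrogen that carries the cyanomethyl group, and N9 is the terminal nitrogen. C1 is the inner alkyne carbon, which bears the benzyl group with its nitro group, and C5 is the terminal alkyne carbon with its hydrogen. The product has a five-membered ring of N3, N6, N9, C5 and C1. As drawn, from left to right, this step is a 1,3-dipolar cycloaddition of an azide to an alkyne.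

The saddle point and the minima on both sides were optimised at B3LYP-D3(BJ)/def2-SVP, in the gas phase. The other three levels are single points on those geometries. Open questions for later me: how far does the barrier differ from level to level, how high is it at each one, and what energy separates the two sides at each one? Convention for these notes: energies are given in electronic energy at B3LYP-D3(BJ)/def2-SVP in the gas phase and a barrier is counted from the separated molecules, unless something else is named.

Shifts come first, each counted from the level of the geometry. Start with the level that keeps the functional and swaps the basis set. Going from B3LYP-D3(BJ)/def2-SVP to B3LYP-D3(BJ)/def2-TZVP//B3LYP-D3(BJ)/def2-SVP, in electronic energy in the gas phase, raises the barrier, counted from the separated molecules, by 4.7 kcal/mol. Now a level that differs in both functional and basis set. Going from B3LYP-D3(BJ)/def2-SVP to M06-2X/6-31G(d)//B3LYP-D3(BJ)/def2-SVP, in electronic energy in the gas phase, raises the barrier, counted from the separated molecules, by 4.7 kcal/mol. The last one also differs in both. Going from B3LYP-D3(BJ)/def2-SVP to M06-2X/def2-TZVP//B3LYP-D3(BJ)/def2-SVP, in electronic energy in the gas phase, raises the barrier, counted from the separated molecules, by 10.0 kcal/mol.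

Now the heights themselves: with the saddle point and the minima on both sides kept as optimised at B3LYP-D3(BJ)/def2-SVP, the barrier in electronic energy above the separated molecules in the gas phase comes to 8.5 kcal/mol at B3LYP-D3(BJ)/def2-SVP, 13.2 kcal/mol at B3LYP-D3(BJ)/def2-TZVP, 13.2 kcal/mol at M06-2X/6-31G(d) and 18.5 kcal/mol at M06-2X/def2-TZVP.

On to the two ends of the path, in the same order of levels. Between reactants and product, the calculation finds a reaction energy of -77.9 kcal/mol in electronic energy between the separate, relaxed molecules of the two sides at B3LYP-D3(BJ)/def2-SVP in the gas phase. Then comes a reaction energy of -69.1 kcal/mol in electronic energy between the separate, relaxed molecules of the two sides at B3LYP-D3(BJ)/def2-TZVP//B3LYP-D3(BJ)/def2-SVP in the gas phase. Next on my list stands a reaction energy of -82.6 kcal/mol in electronic energy between the separate, relaxed molecules of the two sides at M06-2X/6-31G(d)//B3LYP-D3(BJ)/def2-SVP in the gas phase. Closing the list is a reaction energy of -73.4 kcal/mol in electronic energy between the separate, relaxed molecules of the two sides at M06-2X/def2-TZVP//B3LYP-D3(BJ)/def2-SVP in the gas phase.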